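`O=C1CC[N+:8](=[CH2:9])[N-:7]1.C1CC1[CH:4]=[CH2:5]>>O=C1CC[N:8]2[CH2:9][C@H:4](C3CC3)[CH2:5][N:7]12`

`O=C1CC[N+:8](=[CH2:9])[N-:7]1.COC(=O)O[CH:4]=[CH2:5]>>COC(=O)O[C@H:4]1[CH2:9][N:8]2CCC(=O)[N:7]2[CH2:5]1`

As drawn, from left to right, either reaction is a 1,3-dipolar cycloaddition of an azomethine imine to an alkene.

The cyclopropyl member and the methoxycarbonyloxy member start from one and the same dipole: a five-membered ring of two adjacent nitrogens, two methylene carbons and a carbonyl carbon. N7 carries the formal negative charge and is bonded to the carbonyl carbon. N8 carries the formal positive charge and has an exocyclic double bond to the methylene carbon C9. The partner in each case is a monosubstituted alkene, with C4 double-bonded to the terminal methylene carbon C5. In both reactions two bonds form, C9-C4 and N7-C5. No bond breaks. C9-N8 drops to a single bond, and C4-C5 drops to a single bond. The one group that is changed sits on C4, an atom that gains a bond: a cyclopropyl ring, attached through one ring carbon, in the cyclopropyl member, and a methoxycarbonyloxy group, attached through its oxygen, in the methoxycarbonyloxy member. Each product is neutral and has two five-membered rings sharing the nitrogen-nitrogen bond. One is the old ring; the new one runs N8, C9, C4, C5, N7. C4 is a stereocentre there and keeps the changed group.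

One set of geometries, from the gas phase, serves both media; the two barriers have the same kind of zero: the separated molecules; all barriers here are electronic energies from one level, B3LYP-D3(BJ)/def2-SVP; a gap is called only where it is larger than 1.0 kcal/mol.

In the gas phase one finds a barrier of 7.7 kcal/mol for the cyclopropyl member and of 5.2 kcal/mol for the methoxycarbonyloxy member, a gap of 2.5 kcal/mol with the methoxycarbonyloxy member as the lower.

The cyclopropyl member's barrier stands at 12.3 kcal/mol and the methoxycarbonyloxy member's at 10.4 kcal/mol in a conductor-like polarizable continuum model of acetonitrile: the two lie 1.9 kcal/mol apart, and the methoxycarbonyloxy member has the lower barrier.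

Between the gas phase and the conductor-like model of acetonitrile the two barriers move by +4.6 kcal/mol (the cyclopropyl member) and +5.2 kcal/mol (the methoxycarbonyloxy member); taken as the methoxycarbonyloxy member's barrier less the cyclopropyl member's, the gap is -2.5 kcal/mol in the gas phase and -1.9 kcal/mol in the conductor-like model of acetonitrile, a move of 0.6 kcal/mol.

For the 105 pairs counted in this class, which 134 reactions make up, by size, the median move is 4.1 kcal/mol for a barrier and 0.8 kcal/mol for a gap, and eight gaps of ten move by 1.4 kcal/mol or less; the order that is called in the gas phase, in 79 pairs, stands in the conductor-like model of acetonitrile in 64, is turned round in none and is too close to call in 15; this pair is among those counted.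

Turning to a further pair of the class, the gap in the conductor-like model of acetonitrile is estimated as the gap in the gas phase, plus or minus 1.4 kcal/mol in eight cases of ten; a barrier by itself moves by 4.1 kcal/mol in the median, at least twice as far as a gap (0.8 kcal/mol); these numbers leave aside how near the continuum model comes to the truth.

Worked on this pair: a move of 0.6 kcal/mol, within the allowance of 1.4 kcal/mol; and the order stands: the lower barrier is the methoxycarbonyloxy member's in the gas phase and in the conductor-like model of acetonitrile.

How often such an estimate holds was counted on some computed cases of the class; for further cases it may hold less often.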